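`C1CC([CH2:9]/[CH:2]=[CH:6]\[CH:4]=[CH:10]/[CH:1]=[CH2:11])C1>>C1CC(/[CH:9]=[CH:2]/[CH:6]=[CH:4]\[CH:10]=[CH:1]/[CH3:11])C1`

`Brc1ccc([CH2:9]/[CH:2]=[CH:6]\[CH:4]=[CH:10]/[CH:1]=[CH2:11])cc1>>Brc1ccc(/[CH:9]=[CH:2]/[CH:6]=[CH:4]\[CH:10]=[CH:1]/[CH3:11])cc1`

The two reactions drawn here belong to one class: read from left to right, each is a [1,7]-sigmatropic hydrogen shift.

The single change between the two structures is the group on C9. In the cyclobutyl member that group is a saturated ring of four carbons; in the 4-bromophenyl member it is a benzene ring of six carbons with bromine at the position opposite the link to the chain. The rest of each molecule is identical: an open chain of seven carbons, running C9, C2, C6, C4, C10, C1, C11. In this chain C9 is a saturated carbon bearing two hydrogens, one of them H9, the double bonds lie at C2-C6, C4-C10 and C1-C11, and C11 is a terminal methylene carbon. In both reactions the H9-C9 bond breaks and the H9-C11 bond forms, carrying H9 from one end of the chain to the other. C9-C2, C6-C4 and C10-C1 each rise to a double bond, while C2-C6, C4-C10 and C1-C11 each drop to a single bond. The varied group stands directly on C9, one of the two atoms whose bond to H9 changes. Each product is a conjugated triene whose C11 end is a methyl group and whose C9 end bears the cyclobutyl ring or the 4-bromophenyl ring on a double-bond carbon.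

The energies in both media rest on the geometries optimised in the gas phase; for either member a barrier is the height above the reactant at its lowest located minimum; the numbers compared are electronic energies at B3LYP-D3(BJ)/def2-SVP; which barrier is the lower is said only for gaps over 1.0 kcal/mol. In the gas phase the barrier is 20.7 kcal/mol for the cyclobutyl member and 18.1 kcal/mol for the 4-bromophenyl member, a gap of 2.6 kcal/mol with the 4-bromophenyl member as the lower. In a conductor-like polarizable continuum model of toluene, the cyclobutyl member has a barrier of 21.1 kcal/mol and the 4-bromophenyl member one of 18.5 kcal/mol; between the two lies a gap of 2.6 kcal/mol, the 4-bromophenyl member being the lower. Between the gas phase and the conductor-like model of toluene the two barriers move by +0.4 kcal/mol (the cyclobutyl member) and +0.4 kcal/mol (the 4-bromophenyl member): taken as the 4-bromophenyl member's barrier less the cyclobutyl member's, the gap is -2.6 kcal/mol before the change and after, the same to the tenth. With 164 pairs of 66 reactions of this class counted, 0.3 kcal/mol is the median size of a barrier's move and 0.1 kcal/mol that of a gap's; eight of ten gaps move by 0.3 kcal/mol or less; where the gap is called in the gas phase, in 102 pairs, the order holds in the conductor-like model of toluene in 98, turns in none and is too close to call in 4; this pair is one of those counted. If a further pair of this class is in question, the estimate of the gap in the conductor-like model of toluene is the gap in the gas phase, to within 0.3 kcal/mol in eight cases of ten; a single barrier is another matter: its median move, 0.3 kcal/mol, is at least twice the gap's, 0.1 kcal/mol; these numbers leave aside how near the continuum model comes to the truth. Worked on this pair: a move of 0.0 kcal/mol, within the allowance of 0.3 kcal/mol; the order of the two holds, with the 4-bromophenyl member the lower in the gas phase as in the conductor-like model of toluene.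

How often such an estimate holds was counted on some computed cases of the class; for further cases it may hold less often.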